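Six atoms make up the ring in which the bonds change, and all six already lie in one open chain of the starting material, `COC(=O)[C:4]([CH2:7][O:3][CH:5]=[CH2:6])=[CH2:1]`. Walk along that chain the way you would draw it. C1 is a methylene end, double-bonded to C4. C4 carries the ester group and is joined to C7. C7 is a methylene carbon attached to O3, and O3 is joined to C5, which is double-bonded to C6, the other methylene end. Bring C1 and C6 within reach of each other and the loop closes.

Written out as a reaction, the change is `COC(=O)[C:4]([CH2:7][O:3][CH:5]=[CH2:6])=[CH2:1]>>COC(=O)[C:4](=[CH2:7])[CH2:1][CH2:6][CH:5]=[O:3]`. Reading the product against the reactant atom by atom is worth the minute it takes. C6-C1 forms and O3-C7 breaks. C5-O3 rises to a double bond, and that is the aldehyde of the product. C7-C4 rises to a double bond. C6-C5 drops to a single bond, and C4-C1 drops to a single bond as well. O3 sits between C7 and C5 in the reactant and is tied to C5 alone in the product. The ester group stays on C4, now beside a methylene end at C7, and a chain through C1, C6 and C5 runs out to the aldehyde.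

Every bond in that list belongs to both routes computed here. A flat drawing shows the connections of the atoms and leaves the shape of the ring open, and shape is the fork: one path goes through a chair, the other through a boat. Two shapes, one list of bonds. That leaves three things for a synthetic chemist to ask. How long are the two changing bonds in each shape? How high is each barrier above the shared starting point? And what sets the two transition states apart?

Take the chair path. The optimised structure has 2.22 Å for C6-C1 and 1.81 Å for O3-C7 at the chair transition state. Now the boat, with its six atoms and the two bonds to watch: the saddle point here has 2.28 Å for C6-C1 and 1.85 Å for O3-C7 at the boat transition state.

The energies come next. The level is ωB97M-V/def2-TZVP//B3LYP-D3(BJ)/def2-SVP in the gas phase and the energies are given in electronic energy, unless something else is named; a barrier is counted from the reactant at its lowest located minimum. Setting the two shapes side by side, going from the chair path to the boat path raises the barrier in electronic energy above the reactant at its lowest located minimum at ωB97M-V/def2-TZVP//B3LYP-D3(BJ)/def2-SVP in the gas phase by 5.6 kcal/mol, from 29.7 kcal/mol to 35.3 kcal/mol. On that gap, the chair path is favoured over the boat path, of the paths computed.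

Now for the two transition states themselves, one bond at a time. Start with the new bond between the two ends of the chain: C6-C1 at the boat transition state, 2.28 Å, is longer than that bond at the chair transition state, 2.22 Å. For the carbon-oxygen bond that breaks, O3-C7 at the chair transition state, 1.81 Å, is shorter than that bond at the boat transition state, 1.85 Å.

A distance tells you the length of a bond, and a chemist also wants to see how much of the whole change has happened. By bond order is meant the Wiberg bond order in the IAO basis, at B3LYP-D3(BJ)/def2-SVP. Measured that way, how much of its change has each of the two bonds made at the saddle point? The two paths are about the same in the share of its change in bond order that C6-C1 has made and the share of its change in bond order that O3-C7 has made, all at the transition state. And where does the transition state stand on the way from reactant to product? The transition state is central in both paths.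

The two paths share their end point, `C=C(CCC=O)C(=O)OC`. On the balance between starting material and product, the reaction energy in electronic energy between the separate, relaxed molecules of the two sides at ωB97M-V/def2-TZVP//B3LYP-D3(BJ)/def2-SVP in the gas phase on the chair path, -18.2 kcal/mol, and that on the boat path, -18.2 kcal/mol, are about the same. Last come the barriers at B3LYP-D3(BJ)/def2-SVP, where the barrier in electronic energy above the reactant at its lowest located minimum at B3LYP-D3(BJ)/def2-SVP in the gas phase on the boat path, 30.7 kcal/mol, is higher than that on the chair path, 26.1 kcal/mol.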